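Question: for the step `C[N+:8](=[CH2:6])[N-:7]C(=O)C(F)(F)F.N#CC[CH:4]=[CH2:1]>>C[N:8]1[CH2:6][C@@H:4](CC#N)[CH2:1][N:7]1C(=O)C(F)(F)F`, how high is the barrier, how long are the two forming bonds at the transition state, and how far has the step come there?

The forecaster could see the structures, the bonds that were to change, the level, the medium and the question, and it could see no number from the calculation. The step drawn here, read from left to right, is a 1,3-dipolar cycloaddition of an azomethine imine to an alkene. Partner A is `[CH2:6]=[N+:8](C)[N-:7]C(=O)C(F)(F)F`, which bears C6, N7 and N8, and partner B is `[CH2:1]=[CH:4]CC#N`, which bears C1 and C4.

In partner A, C6 is a methylene carbon doubly bonded to N8, which carries a methyl group and the formal positive charge. N8 is singly bonded to N7, which carries the formal negative charge and the trifluoroacetyl group. In partner B, the terminal carbon C1 is doubly bonded to C4, and C4 bears the cyanomethyl group. As drawn, C6-C4 and N7-C1 form, while C6-N8 and C4-C1 each drop to a single bond. The product is a five-membered ring with two adjacent nitrogen atoms, `CN1C[C@@H](CC#N)CN1C(=O)C(F)(F)F`.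

The forecaster reasoned that the alkene was essentially unactivated because the cyanomethyl group was weakly withdrawing and not conjugated. It expected the trifluoroacetyl group to stabilise the dipole. The forecaster judged that the barrier would be neither as low as for strongly activated partners nor at the high end. The forecaster expected C6-C4 to be the longer of the two forming bonds at the transition state because of the cyanomethyl group on C4. It expected N7-C1 to be somewhat shorter. Both should be long bonds in a geometry still mostly like that of the reactants. The transition state should come early on the path.

The calculation follows the exo path, with the cyanomethyl group as the reference group on the alkene. How long are the forming bonds there? The optimised saddle point has C6-C4 measuring 2.24 Å at the transition state. The forecast of 2.30 Å for C6-C4 turned out 0.06 Å too long, which counts as a hit. At the bond to nitrogen the calculation finds N7-C1 measuring 2.24 Å, and the forecast of 2.20 Å for N7-C1 turned out 0.04 Å too short, which counts as a hit. The path closes with C6-C4 measuring 1.54 Å at the product end of the path and N7-C1 measuring 1.48 Å.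

The third part of the question needs a measure of bonding. By bond order is meant the Wiberg bond order in the IAO basis, by charge the IAO charge, at B3LYP-D3(BJ)/def2-SVP. The two forming bonds stand at a C6-C4 bond order of 0.35 at the transition state and an N7-C1 bond order of 0.29. The two drawn double bonds stand at a C6-N8 bond order of 1.41 and a C4-C1 bond order of 1.56. The bond order of N7-C1 at the transition state, 0.29, is smaller than that of C6-C4, 0.35. On the scale of the whole path, C6-C4 has made 36% of its change in bond order at the transition state, and N7-C1 has made 30% of its change in bond order. The two forming bonds have made 33% of their change in bond order on average. The blind forecast that the transition state would be early holds: the transition state is early. Along the path the bonds change in one stage.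

What remains is the height of the barrier. For the energies, what follows is electronic energy at ωB97M-V/def2-TZVP on geometries from B3LYP-D3(BJ)/def2-SVP in the gas phase, with each barrier counted from the separated molecules, wherever nothing else is named. The climb can be split by partner: the 15.0 kcal/mol of electronic energy to distort partner A, the 8.3 kcal/mol of electronic energy to distort partner B and the electronic interaction energy of -18.1 kcal/mol between them add up to the barrier of 5.2 kcal/mol in electronic energy above the separated molecules at B3LYP-D3(BJ)/def2-SVP in the gas phase. The electronic distortion energy of partner B at B3LYP-D3(BJ)/def2-SVP in the gas phase, 8.3 kcal/mol, is smaller than that of partner A, 15.0 kcal/mol. Over the whole step, the calculation arrives at a -45.6 kcal/mol reaction energy at ωB97M-V/def2-TZVP//B3LYP-D3(BJ)/def2-SVP in the gas phase, in electronic energy, between the separate, relaxed molecules of the two sides.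

The first part of the question comes back to the barrier itself. On the geometries optimised at B3LYP-D3(BJ)/def2-SVP, the saddle point's and those of the minima on both sides, the barrier in electronic energy above the separated molecules in the gas phase comes to 5.2 kcal/mol at B3LYP-D3(BJ)/def2-SVP, 9.7 kcal/mol at M06-2X/6-311+G(d,p), 12.0 kcal/mol at M06-2X/def2-TZVP, 4.4 kcal/mol at PBE0-D3(BJ)/def2-SVP and 11.6 kcal/mol at ωB97M-V/def2-TZVP. The blind forecast of 17.5 kcal/mol for the barrier in electronic energy above the separated molecules at ωB97M-V/def2-TZVP//B3LYP-D3(BJ)/def2-SVP in the gas phase turned out 5.9 kcal/mol too high.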